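`O=[C:8]1[O:3][CH2:1][CH:6]=[CH:9][C@H:5]1C(F)F>>O=[C:8]=[O:3].FC(F)/[CH:5]=[CH:9]\[CH:6]=[CH2:1]`

`O=[C:8]1[O:3][CH2:1][CH:6]=[CH:9][C@H:5]1C1CCC1>>O=[C:8]=[O:3].C1CC(/[CH:5]=[CH:9]\[CH:6]=[CH2:1])C1`

The two reactions drawn here belong to one class: read from left to right, each is a retro-hetero-Diels-Alder loss of carbon dioxide from a 3,6-dihydro-2-pyranone to a diene.

What stays the same in both reactions is the ring: each starting molecule is a six-membered cyclic ester with one carbon-carbon double bond in it. Going round the ring of the difluoromethyl member and of the cyclobutyl member alike, the carbonyl carbon C8 is joined to the ring oxygen O3, O3 to the methylene carbon C1, C1 to C6, C6 by the double bond to C9, C9 to C5, and C5 back to C8. Two bonds break, C5-C8 and C1-O3, and no bond forms between atoms that were apart. C5-C9 rises to a double bond, C6-C1 rises to a double bond, and C9-C6 drops to a single bond. O3-C8 gains double-bond character. The one group that is changed sits on C5: a difluoromethyl group in the difluoromethyl member, a cyclobutyl group in the cyclobutyl member. C5 is itself a reacting atom, one end of the breaking C5-C8 bond. C8 leaves with both its oxygens as carbon dioxide. The second product is a diene, running C1, C6, C9, C5, with the changed group on its end carbon C5.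

The geometries come from B3LYP-D3(BJ)/def2-SVP for both levels; at 1.0 kcal/mol or less a gap counts as too close to call; every barrier below is an electronic energy in the gas phase; either member's barrier starts from the reactant at its lowest located minimum.

At B3LYP-D3(BJ)/def2-SVP the barrier is 47.8 kcal/mol for the difluoromethyl member and 43.7 kcal/mol for the cyclobutyl member, a gap of 4.1 kcal/mol with the cyclobutyl member as the lower.

At ωB97M-V/def2-TZVP, the difluoromethyl member has a barrier of 53.3 kcal/mol and the cyclobutyl member one of 49.8 kcal/mol: the cyclobutyl member has the lower one, by 3.5 kcal/mol.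

From B3LYP-D3(BJ)/def2-SVP to ωB97M-V/def2-TZVP the difluoromethyl member's barrier moves by +5.5 kcal/mol and the cyclobutyl member's by +6.1 kcal/mol; the gap, the cyclobutyl member's barrier less the difluoromethyl member's, goes from -4.1 kcal/mol to -3.5 kcal/mol: a move of 0.6 kcal/mol.

With 387 pairs of 306 reactions of this class counted, a barrier's move has a median size of 5.7 kcal/mol, a gap's move one of 0.6 kcal/mol, and eight of ten gaps move by no more than 1.3 kcal/mol; the order that is called at B3LYP-D3(BJ)/def2-SVP, in 267 pairs, stands at ωB97M-V/def2-TZVP in 226, is turned round in none and is too close to call in 41; this pair is one of those counted.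

When a further pair of the class is taken up, the gap at ωB97M-V/def2-TZVP is estimated as the gap at B3LYP-D3(BJ)/def2-SVP, plus or minus 1.3 kcal/mol in eight cases of ten; against a gap's 0.6 kcal/mol, a barrier's own median move is 5.7 kcal/mol: twice as much or more; the 1.3 kcal/mol comes from the spread of the gaps' moves and holds nothing of the error of either level.

With 0.6 kcal/mol, the move of this pair's gap lies within the 1.3 kcal/mol that eight of ten keep; the cyclobutyl member has the lower barrier at B3LYP-D3(BJ)/def2-SVP and at ωB97M-V/def2-TZVP alike: the order holds.

How often such an estimate holds was counted on some computed cases of the class; for further cases it may hold less often.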